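The forecaster thought at once of a migration: the amino nitrogen would leave the carbonyl carbon and land on the oxime nitrogen, passing across the carbon between them. I follow that thought before I look at any number.

I start with what is drawn. The reactant is `C/[C:5](=[N:6]/O)[C:2](=[O:7])[NH2:8]`. C5 carries a methyl group. C5 is double-bonded to N6, and N6 carries a hydroxyl group. C5 is also joined to C2, the amide carbon, which bears O7 and the amino nitrogen N8. The product is `C[C:5]([N:6](O)[NH2:8])=[C:2]=[O:7]`. There N8 sits on N6. So N8-N6 forms. C2-N8 breaks. C5-N6 drops to a single bond. C2-C5 rises to a double bond. What is left at C2 is a ketene unit, and N6 ends with three single bonds: to C5, to the hydroxyl oxygen and to N8.

Now the ring. C2, C5, N6 and N8 are the four atoms that must close up on each other at the saddle point. O7 stays outside that ring.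

What did the forecaster make of this? The forecaster reasoned that the amide would give up its stabilisation as the amino group departs. It reasoned that the ketene would be a costly unit to build. The forecaster argued that N6 should be a poor receiver for an incoming nitrogen lone pair, and that the new nitrogen-nitrogen bond would be weak. The forecaster pictured poor overlap in a four-membered arrangement, with N8 expected to be only partly bonded to either partner on its way across. From these costs the forecaster expected a barrier of the kind it thought typical of one-step shifts of this sort with loss of amide conjugation.

Then the look of the saddle point. The forecaster judged the product to be above the reactant in energy. The forecaster concluded that the transition state should therefore come late. It expected the breaking bond to be largely gone and the new bond to be substantially made. Its two guessed lengths would follow from that.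

That is the forecast. Now I go through the calculation, item by item.

I take the geometry before anything else. I begin with the new bond. The optimised saddle point has N8-N6 at 1.89 Å at the transition state. For reference, the same contact ends as N8-N6 at 1.39 Å at the product end of the path. On this length, the blind forecast of 1.75 Å for N8-N6 at the transition state was 0.14 Å too short, which counts as a hit.

Next the bond that goes. It starts as C2-N8 at 1.35 Å at the reactant end of the path. At the top of the path I find C2-N8 at 1.56 Å at the transition state. The forecast of 1.95 Å for C2-N8 was 0.39 Å too long.

Lengths are one measure. I want bond orders too. A word on terms: by bond order is meant the Wiberg bond order in the IAO basis, by charge the IAO charge, at B3LYP-D3(BJ)/def2-SVP. The two bonds of the migration appear as N8-N6 with a bond order of 0.59 at the transition state and C2-N8 with a bond order of 0.80. The backbone shows C2-C5 with a bond order of 1.35 and C5-N6 with a bond order of 1.14. Outside the ring there is C2-O7 with a bond order of 1.68.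

How far along is each change? For the new bond, N8-N6 has made 54% of its change in bond order. For the old one, C2-N8 has made 37% of its change in bond order. And on average the two forming and breaking bonds stand at 46% of their change in bond order. I also note that the path runs in one stage. As for where the saddle point lies, the blind forecast that the transition state would be late does not hold: the transition state is central.

Only the energies are left. The convention comes before them: energies are given in electronic energy at ωB97M-V/def2-TZVP//B3LYP-D3(BJ)/def2-SVP in the gas phase, unless something else is named, and a barrier is counted from the minimum at the reactant end of the path. I check the ends of the path. The computed change across the step is a reaction energy of 54.9 kcal/mol in electronic energy between the minima at the two ends of the path at ωB97M-V/def2-TZVP//B3LYP-D3(BJ)/def2-SVP in the gas phase. Then the climb itself. The calculation finds a barrier of 90.7 kcal/mol in electronic energy above the minimum at the reactant end of the path at ωB97M-V/def2-TZVP//B3LYP-D3(BJ)/def2-SVP in the gas phase. Concerning that height, the blind forecast of 58.0 kcal/mol for the barrier in electronic energy above the minimum at the reactant end of the path at ωB97M-V/def2-TZVP//B3LYP-D3(BJ)/def2-SVP in the gas phase was 32.7 kcal/mol too low.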